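The bonds to be made and broken are named by the labels of the reaction `C[C:7]1=[CH:8][C:3](=O)[C@@:1]1(C)CC#N>>C/[C:7]([CH:8]=[C:3]=O)=[C:1](\C)CC#N`. The step drawn here, read from left to right, is an electrocyclic ring opening of a cyclobutenone to a vinylketene.

The reactant is a four-membered carbocycle that holds a ketone group and one carbon-carbon double bond, and the product is an open chain in which a ketene unit is joined to a carbon-carbon double bond. The one bond drawn as broken is C3-C1, the ring bond between the carbonyl carbon C3 and the quaternary carbon C1. C3-C8 rises to a double bond, and C3 is then doubly bonded to both C8 and its oxygen, the cumulated arrangement of the ketene. C8-C7, the double bond of the ring, drops to a single bond. C7-C1 rises to a double bond, the new alkene of the product. C1 carries a methyl group and a cyanomethyl group. It is a stereocentre in the reactant, with its configuration drawn, and an alkene carbon in the product, where that stereocentre is gone. C7 carries a methyl group and C8 a single hydrogen. The product is drawn with a defined geometry at C7-C1: the methyl groups on C7 and C1 stand on one side of that double bond, and C8 and the cyanomethyl group on the other.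

Geometries, harmonic frequencies and energies are all computed at B3LYP-D3(BJ)/def2-SVP in the gas phase; the class is one in which one molecule becomes another; the two reaction energies told here are taken between the reactant and the product, each at its lowest located minimum, as the product side's energy less the reactant side's. The correction of this step is -0.7 kcal/mol: its reaction energy is 0.6 kcal/mol in electronic energy and -0.1 kcal/mol with zero-point energy. Every vibration keeps some energy even at absolute zero, its zero-point energy; no molecule is gained or lost here, so the correction reflects stiffer or softer vibrations, not more or fewer of them. Whatever the class, over 14,077 computed steps in which one molecule becomes another, the largest with 26 non-hydrogen atoms, the median of the corrections is 0.0 kcal/mol and four in five fall between -0.9 kcal/mol and +1.8 kcal/mol; where no class is known, nothing is added to the electronic reaction energy; keep a margin of 1.8 kcal/mol. Counting this class alone, 919 steps give a median correction of -1.0 kcal/mol, four in five between -1.3 kcal/mol and -0.6 kcal/mol; this step's own correction lies inside that range. On a further step of the class the estimate of the reaction energy with zero-point energy is its electronic reaction energy less 1.0 kcal/mol, give or take 0.4 kcal/mol, as far as that range reaches from the median; both margins are on the correction between the two kinds of energy, neither on the level's own error. Worked on this step, the rule by the count of molecules keeps 0.6 kcal/mol; computed: -0.1 kcal/mol; 0.7 kcal/mol apart, inside the count's margin of 1.8 kcal/mol. By the class's median, 0.6 kcal/mol less 1.0 kcal/mol, the estimate for this step is -0.4 kcal/mol: a gap of 0.3 kcal/mol to the computed -0.1 kcal/mol, inside the class's margin of 0.4 kcal/mol; of the two the class's rule lands nearer.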